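A: Take `C[C:3]1([NH:6][N:2]=[C:9](N)N)C[CH2:4]1>>C[C-:3]1C[CH2:4][C:9](N)(N)[N:2]=[NH+:6]1`. C4-C9 has to form and C3-C4 has to break, and C9-N2 drops to a single bond while N2-N6 rises to a double bond.

B: What holds the rest of the skeleton together?

A: C3, N6, N2 and C9 stay linked as a chain. C4 leaves C3 and binds C9 at the other end of that chain, while the third carbon of the old ring keeps C3 and C4 joined. The methyl group stays on C3, and both amino groups stay on C9.

B: So what happens to the rings?

A: The three-membered ring of the reactant opens, and the product carries a six-membered ring. That product is drawn with a formal negative charge on C3 and a formal positive charge on N6.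

B: Where do the structures for this step come from?

A: The saddle point and the minima on both sides were optimised at B3LYP-D3(BJ)/def2-SVP, in the gas phase. Every other level here is a single point on those structures.

B: Then two questions stay open. How far does the barrier differ from level to level, and how high is it at each one?

A: Barriers are counted from the minimum at the reactant end of the path; unless something else is named they are given in electronic energy, in the gas phase, at B3LYP-D3(BJ)/def2-SVP. Now for the first of the shifts: in electronic energy in the gas phase, the change from B3LYP-D3(BJ)/def2-SVP to B3LYP/def2-SVP//B3LYP-D3(BJ)/def2-SVP raises the barrier, counted from the minimum at the reactant end of the path, by 3.3 kcal/mol.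

B: And going to ωB97M-V/def2-TZVP?

A: In electronic energy in the gas phase, the change from B3LYP-D3(BJ)/def2-SVP to ωB97M-V/def2-TZVP//B3LYP-D3(BJ)/def2-SVP raises the barrier, counted from the minimum at the reactant end of the path, by 3.4 kcal/mol.

B: Those are the differences. What are the barriers themselves?

A: Keeping the structures of the saddle point and of the minima on both sides as B3LYP-D3(BJ)/def2-SVP gave them, the barrier in electronic energy above the minimum at the reactant end of the path in the gas phase is 51.7 kcal/mol at B3LYP-D3(BJ)/def2-SVP, 55.0 kcal/mol at B3LYP/def2-SVP and 55.2 kcal/mol at ωB97M-V/def2-TZVP.

B: Now the two ends of the path. What separates the minima?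

A: The starting entry is a -2.6 kcal/mol reaction energy in electronic energy between the minima at the two ends of the path at B3LYP-D3(BJ)/def2-SVP in the gas phase. Next comes a 0.0 kcal/mol reaction energy in electronic energy between the minima at the two ends of the path at B3LYP/def2-SVP//B3LYP-D3(BJ)/def2-SVP in the gas phase. Then comes a -0.5 kcal/mol reaction energy in electronic energy between the minima at the two ends of the path at ωB97M-V/def2-TZVP//B3LYP-D3(BJ)/def2-SVP in the gas phase.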